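`c1cc(/[CH:7]=[CH:8]/COC/[CH:6]=[CH:2]/[CH:5]=[CH2:9])ccn1`

Notes to self on this step. Start with what hangs on the reacting atoms. C7 carries a pyridine ring, attached through the ring carbon opposite the nitrogen. C8 carries a methylene, then comes an oxygen, then a second methylene that ends on C6, so a three-atom tether links C8 and C6. C9 is a bare methylene end, and C5 and C2 each carry one hydrogen. The step as drawn: `c1cc(/[CH:7]=[CH:8]/COC/[CH:6]=[CH:2]/[CH:5]=[CH2:9])ccn1>>c1cc([C@@H:7]2[CH2:9][CH:5]=[CH:2][C@@H:6]3COC[C@H:8]32)ccn1`. The step drawn here, read from left to right, is an intramolecular Diels-Alder reaction.

The drawn product has a six-membered carbon ring fused to a five-membered ring that holds the oxygen. Two bonds form, C9-C7 and C6-C8. C5-C2 rises to a double bond, while C9-C5, C2-C6 and C7-C8 each drop to a single bond. The transition state on this path is trans.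

The forecaster reasoned that the short tether would hold C6 and C8 close, so C6-C8 should form ahead of C9-C7. It argued that the pyridine ring on C7 would polarise the C7-C8 double bond, and that this should also put C6-C8 ahead. The forecaster pictured one stage with no intermediate on the way. It judged that the transition state would sit centrally between the two ends, with both new bonds partly formed. On the height the forecaster reasoned that the C7-C8 double bond would be only modestly activated, and it guessed a barrier from that.

Now the path itself. Unless the sentence names something else, read every energy as electronic energy at B3LYP-D3(BJ)/def2-SVP in the gas phase and every barrier as measured from the minimum at the reactant end of the path. By bond order is meant the Wiberg bond order in the IAO basis.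

Look at C9-C7 and C6-C8: at 24% of the stretch of the path in which the bonds change, the electronic energy at B3LYP-D3(BJ)/def2-SVP in the gas phase is 14.4 kcal/mol above the minimum at the reactant end of the path, with C9-C7 at 2.63 Å (bond order 0.11), C6-C8 at 2.32 Å (0.17).

Where does the transition state lie? The transition state is reached at 45% of the stretch of the path in which the bonds change. The blind forecast that the transition state would be central does not hold: the two forming bonds have made 36% of their change in bond order at the transition state, on average: by that measure (under 40% early, over 60% late) it is early; where it lies on the way, in per cent of the stretch, is another measure.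

How high is the climb? The calculation gives a barrier that comes to 22.0 kcal/mol in electronic energy above the minimum at the reactant end of the path at ωB97M-V/def2-TZVP//B3LYP-D3(BJ)/def2-SVP in the gas phase, beside a barrier that comes to 18.0 kcal/mol in electronic energy above the minimum at the reactant end of the path at B3LYP-D3(BJ)/def2-SVP in the gas phase. The blind forecast of 23.0 kcal/mol for the barrier in electronic energy above the minimum at the reactant end of the path at B3LYP-D3(BJ)/def2-SVP in the gas phase proved 5.0 kcal/mol too high.

In what sequence do C6-C8 and C9-C7 change? C6-C8 has made half of its change by 49% of the stretch of the path in which the bonds change, and C9-C7 has made half of its change by 58% of that stretch. The blind forecast that C6-C8 would change before C9-C7 along the path has the numbers leaning in its favour: they put C6-C8 ahead, though not by enough on every measure for a firm call.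

How many stages are there? The forecast that the path would run in one stage holds: the path runs in one stage.

Back to C9-C7 and C6-C8: at 76% of the stretch of the path in which the bonds change, the electronic energy at B3LYP-D3(BJ)/def2-SVP in the gas phase is 0.3 kcal/mol above the minimum at the reactant end of the path, with C9-C7 at 2.06 Å (bond order 0.72), C6-C8 at 1.69 Å (0.85). The point at 76% of that stretch is not the path's end: its energy stands 33.1 kcal/mol above the minimum at the product end of the path. The calculation finds a -32.8 kcal/mol reaction energy in electronic energy between the minima at the two ends of the path at B3LYP-D3(BJ)/def2-SVP in the gas phase.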